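`FC(F)C[C:7]1(F)[N:9]=[N:3]1`

On C7, the ring carbon of the three-membered ring in `FC(F)C[C:7]1(F)[N:9]=[N:3]1`, sit a fluorine atom and a methylene carbon; that methylene carbon carries a further carbon with two fluorine atoms and one hydrogen. The two other ring atoms, N3 and N9, are joined to each other by a double bond and bear no substituent. The reaction as drawn is `FC(F)C[C:7]1(F)[N:9]=[N:3]1>>FC(F)C[C:7]F.[N:9]#[N:3]`. The step drawn here, read from left to right, is a loss of dinitrogen from a diazirine to a carbene. Two bonds break, C7-N9 and C7-N3, and the ring is gone. The N9-N3 double bond rises to the triple bond of `N#N`. In the carbene `F[C:7]CC(F)F`, C7 is a divalent carbon bearing the fluorine atom and the methylene carbon. On geometries from B3LYP-D3(BJ)/def2-SVP throughout: electronic energies in the gas phase, with barriers from the reactant at its lowest located minimum. This step's barrier is 35.7 kcal/mol at B3LYP-D3(BJ)/def2-SVP and 31.7 kcal/mol at B3LYP-D3(BJ)/def2-TZVP: it moves by -4.0 kcal/mol. In its class 106 steps are computed alike, median move -4.2 kcal/mol; eight of ten are found in the span from -5.3 kcal/mol to -3.4 kcal/mol: this step lies inside that span. Take the barrier at B3LYP-D3(BJ)/def2-SVP of a next step computed alike and add the median of its class; the barrier at B3LYP-D3(BJ)/def2-TZVP should lie within 1.1 kcal/mol of that: of the steps counted, eight of ten or more bear that out. This step's own barriers, 35.7 kcal/mol at B3LYP-D3(BJ)/def2-SVP and 31.7 kcal/mol at B3LYP-D3(BJ)/def2-TZVP, differ by 4.0 kcal/mol; the median puts the sum at 31.5 kcal/mol, a distance of 0.2 kcal/mol: within the allowance. The 106 steps counted include this step.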